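Student: How high is the barrier when this bromofuran meets this aldehyde, and what margin do I keep for a further step of the same class?

Tutor: Start from the drawing, where bromine and a cyclopropyl group sit on the carbons that react: `Br[c:6]1o[cH:3][cH:1][cH:5]1.C1CC1[CH:8]=[O:4]>>Br[C@:6]12O[C@H:3]([CH:1]=[CH:5]1)[O:4][C@@H:8]2C1CC1`. The step drawn here, read from left to right, is a hetero-Diels-Alder reaction of a diene with a heterodienophile. The diene is `Br[c:6]1[cH:5][cH:1][cH:3]o1`, a furan ring in which C6 and C3 are the two carbons bonded to the ring oxygen; C6 bears the bromine and C3 a hydrogen. The heterodienophile is `[O:4]=[CH:8]C1CC1`, an aldehyde whose carbon C8 bears a hydrogen and the cyclopropyl group and is double-bonded to O4. Two bonds form: C6-C8 and C3-O4. C8-O4 drops to a single bond. In the furan ring, C6-C5 and C1-C3 drop to single bonds, and C5-C1 rises to a double bond. At the saddle point the reacting atoms form a ring of six atoms, and the arrangement is endo, with cyclopropyl as the reference group. In the product, `Br[C@:6]12[CH:5]=[CH:1][C@H:3]([O:4][C@@H:8]1C1CC1)O2`, the ring oxygen bridges C6 and C3; C6 now bears bromine and C8, and C3 bears O4.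

B3LYP-D3(BJ)/def2-SVP, gas phase, for energies, geometries and harmonic frequencies alike; in this class two molecules meet at the saddle point, and both barriers count from the separated molecules. At absolute zero the vibrations still hold energy, the zero-point energy; its change up to the saddle point corrects the electronic barrier. This step has an electronic barrier of 25.9 kcal/mol; with zero-point energy it stands at 27.1 kcal/mol: a correction of +1.2 kcal/mol. In the 630 steps counted for this class the median correction is +2.0 kcal/mol, four in five from +1.4 kcal/mol to +2.5 kcal/mol; this step's correction lies under that range. An estimate for a further step of the class: its electronic barrier and 2.0 kcal/mol on top, give or take 0.6 kcal/mol; at least four counted steps in five bear that out. Checked on this step itself: 27.9 kcal/mol from the rule, 27.1 kcal/mol from the calculation, a distance of 0.8 kcal/mol, outside the margin.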